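The forecaster could see the structures, the bonds that change, the level, the medium and what was asked, and it could see no number from the calculation. The step in front of it was `C[C:3](=[O:4])[N:5](C)[SiH2:9]C1CC1>>C/[C:3]([O:4][SiH2:9]C1CC1)=[N:5]\C`.

What do the drawings show? They put Si9 on N5 on the left and on O4 on the right, with a cyclopropyl group on silicon on both sides. C3 carries a methyl group, and N5 carries another. Si9-O4 forms and Si9-N5 breaks. N5-C3 rises to a double bond, and C3-O4 drops to a single bond.

The step drawn here, read from left to right, is a 1,3-shift of a silyl group from nitrogen to oxygen.

What should set the barrier? The forecaster pictured a cyclic transition state with a pentacoordinate silicon bound to both N5 and O4. It reasoned that O4 would be a good donor toward silicon. That donation should lower the cost of starting the new bond before the old one had gone. The forecaster judged that the ring and the angle at silicon would still cost energy, and that the partial loss of the amide's stabilisation would have to be paid for. The barrier was expected to come from the balance of these savings and costs.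

How long should the two bonds at silicon be at that point? The forecaster assumed that both would stretch beyond their normal single-bond values. It argued that the smaller oxygen should leave Si9-O4 the shorter of the two.

Where should the transition state lie? The forecaster mistakenly assumed that the silicon-nitrogen and silicon-oxygen bonds would be of similar strength, though a silicon-oxygen bond is markedly the stronger. It reasoned that reactant and product would lie close in energy. The transition state should then be central.

What kind of path does the calculation find? The path has a single stage, and the saddle point on it carries a single imaginary frequency of 229i cm-1. Si9-O4 makes up 42% of the stretching of the two forming and breaking bonds in the imaginary mode, and Si9-N5 makes up 58% of the stretching of the two forming and breaking bonds in the imaginary mode.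

What are the distances at silicon? For Si9-O4 the optimised structures have Si9-O4 at 1.71 Å at the product end of the path and Si9-O4 at 1.91 Å at the transition state. The forecast of 1.95 Å for Si9-O4 is 0.04 Å longer than the calculated value and counts as a hit.

For Si9-N5 the path has Si9-N5 at 1.80 Å at the reactant end of the path and Si9-N5 at 2.06 Å at the transition state. The forecast of 2.05 Å for Si9-N5 is 0.01 Å shorter than the calculated value and counts as a hit.

What remains of the bonds at the saddle point? Here bond orders are Wiberg bond orders in the IAO basis and charges are IAO charges, at B3LYP-D3(BJ)/def2-SVP. Around silicon the computed structure has a bond order of 0.47 for Si9-O4 at the transition state and a bond order of 0.43 for Si9-N5. Across the amide unit stand a bond order of 1.57 for N5-C3 and a bond order of 1.26 for C3-O4.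

How far has each bond come? Si9-O4 has covered 62% of the way to its product bond order, and Si9-N5 has covered 49% of the way to its product bond order. On average the two forming and breaking bonds stand at 55% of their change in bond order. The blind forecast that the transition state would be central holds: the transition state is central.

What do the atoms carry along the way? Silicon starts from a charge of 0.90 e on Si9 at the reactant end of the path and comes to a charge of 0.93 e on Si9 at the transition state. N5 has a charge of -0.43 e on N5 at the reactant end of the path and a charge of -0.34 e on N5 at the transition state. O4 has a charge of -0.49 e on O4 at the reactant end of the path and a charge of -0.54 e on O4 at the transition state.

How much does the shift cost? Energies are given in electronic energy at ωB97M-V/def2-TZVP//B3LYP-D3(BJ)/def2-SVP in the gas phase, unless something else is named, and a barrier is counted from the minimum at the reactant end of the path. The step comes with a 4.5 kcal/mol reaction energy in electronic energy between the minima at the two ends of the path at ωB97M-V/def2-TZVP//B3LYP-D3(BJ)/def2-SVP in the gas phase. At this level the product lies further above the reactant than the forecaster's guess of close energies suggested. For the passage over the saddle point the calculation has a barrier in electronic energy above the minimum at the reactant end of the path at ωB97M-V/def2-TZVP//B3LYP-D3(BJ)/def2-SVP in the gas phase that comes to 13.1 kcal/mol. The blind forecast of 25.0 kcal/mol for the barrier in electronic energy above the minimum at the reactant end of the path at ωB97M-V/def2-TZVP//B3LYP-D3(BJ)/def2-SVP in the gas phase lies 11.9 kcal/mol over the calculated value.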